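In `O=C(C(F)(F)F)[C:9]#[N+:1][S-:5].C[C:4](C)=[N:3]CC#N>>C[C:4]1(C)[S:5][N:1]=[C:9](C(=O)C(F)(F)F)[N:3]1CC#N`, two bonds have to form: C9-N3 and S5-C4. N3-C4 drops to a single bond, and C9-N1 is drawn triple on the left and double on the right. The step drawn here, read from left to right, is a 1,3-dipolar cycloaddition of a nitrile sulfide to an imine. Partner A is `O=C([C:9]#[N+:1][S-:5])C(F)(F)F`, which bears N1, S5 and C9, and partner B is `C[C:4](C)=[N:3]CC#N`, which bears N3 and C4. C9 bears a carbonyl group that carries a trifluoromethyl group, and S5 is the terminal atom of the chain C9, N1, S5, with a formal negative charge beside the formal positive charge on N1. C4 bears two methyl groups, and N3 bears a methylene group that carries a cyano group. The product is a five-membered ring that holds one sulfur atom and two nitrogen atoms. Several questions stand open from the drawing alone. Do the two new bonds take shape in one movement, or does one run ahead of the other? Which partner gives electrons to which, and what does each partner pay in distortion? How high is the saddle point, and where does the step end?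

The optimised saddle point has lengths of 2.02 Å for C9-N3 and 3.48 Å for S5-C4 at the transition state. The product has C9-N3 measuring 1.39 Å at the product end of the path and S5-C4 measuring 1.88 Å. Bond orders give a second measure. By bond order is meant the Wiberg bond order in the IAO basis, by charge the IAO charge, at B3LYP-D3(BJ)/def2-SVP. The transition state carries a bond order of 0.32 for C9-N3 at the transition state and a bond order of 0.05 for S5-C4. C9-N3 has covered 28% of the way to its product bond order, while S5-C4 has covered 5% of the way to its product bond order. At the transition state, C9-N3 is further along than S5-C4. The same structure carries a bond order of 2.05 for C9-N1 at the transition state and a bond order of 1.75 for N3-C4. The two forming bonds have made 17% of their change in bond order on average, and this is an early transition state.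

The direction of electron flow comes next, and with it the energies. Energies are given in electronic energy with zero-point energy at ωB97M-V/def2-TZVP//B3LYP-D3(BJ)/def2-SVP in the gas phase, unless something else is named, and a barrier is counted from the separated molecules. The gap from the HOMO of partner A to the LUMO of partner B at B3LYP-D3(BJ)/def2-SVP, 6.6 eV, is larger than the gap from the HOMO of partner B to the LUMO of partner A at B3LYP-D3(BJ)/def2-SVP, 3.5 eV. The path takes N3 from -0.31 e on N3 at the reactant end of the path to -0.20 e on N3 at the transition state. It takes S5 from 0.02 e on S5 at the reactant end of the path to -0.02 e on S5 at the transition state. Bending the partners into shape has its price. The electronic distortion energy of partner B at B3LYP-D3(BJ)/def2-SVP in the gas phase, 0.8 kcal/mol, is smaller than that of partner A, 9.1 kcal/mol. Against that cost stands an electronic interaction energy of -16.4 kcal/mol between the two distorted partners at the transition state at B3LYP-D3(BJ)/def2-SVP in the gas phase.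

How high is the saddle point? The calculation gives a barrier of -0.4 kcal/mol in electronic energy with zero-point energy above the separated molecules at ωB97M-V/def2-TZVP//B3LYP-D3(BJ)/def2-SVP in the gas phase, alongside a barrier of 8.3 kcal/mol in electronic energy with zero-point energy above the complex of the two partners at ωB97M-V/def2-TZVP//B3LYP-D3(BJ)/def2-SVP in the gas phase. The separated molecules first bind to a complex that lies 8.7 kcal/mol below them; the saddle point lies above that complex and below the separated molecules: hence the minus sign. The step ends with a reaction energy of -47.3 kcal/mol in electronic energy with zero-point energy between the separate, relaxed molecules of the two sides at ωB97M-V/def2-TZVP//B3LYP-D3(BJ)/def2-SVP in the gas phase.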